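The groups come first, as drawn in `CC/[CH:4]=[N+:1](/C)[O-:5].C/[CH:2]=[CH:6]\OC(F)(F)F>>CC[C@@H:4]1[N:1](C)[O:5][C@H:2](C)[C@@H:6]1OC(F)(F)F`. On the left, C4 carries an ethyl group and is double-bonded to N1; N1 carries a methyl group and O5, which bears the formal negative charge. On the other partner, C2 carries a methyl group and C6 a trifluoromethoxy group. Which bonds must change? C4-C6 and O5-C2 form, C4-N1 drops to a single bond, and so does C6-C2. The product holds a five-membered ring.

As drawn, from left to right, this step is a 1,3-dipolar cycloaddition of a nitrone to an alkene.

What could be argued before any calculation? The forecaster judged the alkene a weakly polarized partner. It expected only a modest orbital match with the nitrone. The forecaster reasoned that joining O5 to the methyl-bearing C2 was the less natural pairing. Substituents at both alkene ends should add to the cost. The barrier was expected to lie somewhat above that of a simple monosubstituted alkene. For the overall energy, the forecaster reasoned that two pi bonds were traded for two sigma bonds. A clearly negative reaction energy was expected.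

Before trusting any figure, one must ask what it counts. Unless something else is named, barriers are counted from the separated molecules and given in electronic energy, in the gas phase, at ωB97M-V/def2-TZVP//B3LYP-D3(BJ)/def2-SVP. How high is the barrier, then? The calculation gives a barrier that comes to 15.7 kcal/mol above the separated molecules, in electronic energy at ωB97M-V/def2-TZVP//B3LYP-D3(BJ)/def2-SVP in the gas phase. The blind forecast of 17.0 kcal/mol for the barrier in electronic energy above the separated molecules at ωB97M-V/def2-TZVP//B3LYP-D3(BJ)/def2-SVP in the gas phase turned out 1.3 kcal/mol too high, which counts as a hit.

Is that figure all there is to ask? The next kind of energy brings a barrier that comes to 16.8 kcal/mol above the separated molecules, in electronic energy with zero-point energy at ωB97M-V/def2-TZVP//B3LYP-D3(BJ)/def2-SVP in the gas phase. Then comes a barrier that comes to 16.3 kcal/mol above the separated molecules, in enthalpy at ωB97M-V/def2-TZVP//B3LYP-D3(BJ)/def2-SVP in the gas phase. The free energy of activation is the difference in Gibbs energy between the saddle point and the separated molecules, the quantity that enters a rate expression. For that quantity the optimised structures yield a barrier that comes to 30.3 kcal/mol above the separated molecules, in free energy (harmonic, 1 atm) at ωB97M-V/def2-TZVP//B3LYP-D3(BJ)/def2-SVP in the gas phase. Another treatment of the low modes brings a barrier that comes to 31.0 kcal/mol above the separated molecules, in free energy (low modes after Grimme, 1 atm) at ωB97M-V/def2-TZVP//B3LYP-D3(BJ)/def2-SVP in the gas phase. A different standard state brings a barrier that comes to 28.4 kcal/mol above the separated molecules, in free energy (harmonic, 1 M) at ωB97M-V/def2-TZVP//B3LYP-D3(BJ)/def2-SVP in the gas phase. Both choices at once bring a barrier that comes to 29.1 kcal/mol above the separated molecules, in free energy (low modes after Grimme, 1 M) at ωB97M-V/def2-TZVP//B3LYP-D3(BJ)/def2-SVP in the gas phase.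

Now keep the geometries and change the method: what then? On the geometries optimised at B3LYP-D3(BJ)/def2-SVP, the saddle point's and those of the minima on both sides, the barrier in electronic energy above the separated molecules in the gas phase comes to 10.4 kcal/mol at B3LYP-D3(BJ)/def2-SVP, 9.7 kcal/mol at PBE0-D3(BJ)/def2-SVP, 14.8 kcal/mol at PBE0-D3(BJ)/def2-TZVP, 18.4 kcal/mol at ωB97X-D/def2-TZVP and 15.7 kcal/mol at ωB97M-V/def2-TZVP. Each one can be set against the geometry's own level. Going from B3LYP-D3(BJ)/def2-SVP to PBE0-D3(BJ)/def2-SVP//B3LYP-D3(BJ)/def2-SVP, in electronic energy in the gas phase, moves the barrier, counted from the separated molecules, by 0.7 kcal/mol: the two values count as about the same. Going from B3LYP-D3(BJ)/def2-SVP to PBE0-D3(BJ)/def2-TZVP//B3LYP-D3(BJ)/def2-SVP, in electronic energy in the gas phase, raises the barrier, counted from the separated molecules, by 4.4 kcal/mol. Going from B3LYP-D3(BJ)/def2-SVP to ωB97X-D/def2-TZVP//B3LYP-D3(BJ)/def2-SVP, in electronic energy in the gas phase, raises the barrier, counted from the separated molecules, by 8.0 kcal/mol.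

And the surroundings? At B3LYP-D3(BJ)/def2-SVP, in electronic energy, a conductor-like polarizable continuum model of toluene in place of the gas phase raises the barrier, counted from the separated molecules, by 1.6 kcal/mol, and at B3LYP-D3(BJ)/def2-SVP, in electronic energy, the SMD (solvation model based on density) continuum model of toluene in place of the gas phase raises the barrier, counted from the separated molecules, by 1.8 kcal/mol. At B3LYP-D3(BJ)/def2-SVP, in electronic energy, a conductor-like polarizable continuum model of acetonitrile in place of the gas phase raises the barrier, counted from the separated molecules, by 3.0 kcal/mol, and at B3LYP-D3(BJ)/def2-SVP, in electronic energy, the SMD (solvation model based on density) continuum model of acetonitrile in place of the gas phase raises the barrier, counted from the separated molecules, by 2.4 kcal/mol.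

Where does the step lead? The path has a reaction energy of -26.0 kcal/mol between the minima at the two ends of the path, in electronic energy at ωB97M-V/def2-TZVP//B3LYP-D3(BJ)/def2-SVP in the gas phase. The step also has a reaction energy of -32.6 kcal/mol between the separate, relaxed molecules of the two sides, in electronic energy at ωB97M-V/def2-TZVP//B3LYP-D3(BJ)/def2-SVP in the gas phase. The blind forecast of -27.0 kcal/mol for the reaction energy in electronic energy between the separate, relaxed molecules of the two sides at ωB97M-V/def2-TZVP//B3LYP-D3(BJ)/def2-SVP in the gas phase turned out 5.6 kcal/mol too high.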